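On seeing `[cH:3]1c(COC(=O)c2ccccc2)cc[c:4](OC(=O)C)[cH:7]1.[CH3:1]>>C(O[C:4]1[C@H:7]([CH:3]C(=CC=1)COC(c1ccccc1)=O)[CH3:1])(C)=O`, the forecaster thought of the ring and what it would give up. The change drawn is an attack of a small carbon radical at a carbon of a six-membered aromatic ring.

So where would you look, with only these drawings in hand? The forecaster reasoned that the new bond at C7 would give a ring radical with its unpaired electron spread over the positions ortho and para to C7. One of those positions would be C4, and the forecaster thought its acetoxy oxygen could offer slight stabilisation. Would polarity matter? The forecaster judged the methyl radical to be nearly neutral, so polar effects should be small. What would the main cost be? It should be the partial loss of aromatic character, and the forecaster expected the early formation of a strong carbon-carbon bond to offset it. The forecaster argued that the electronic barrier should resemble the one for methyl adding to benzene. That would cover only the electronic part. The forecaster reasoned that free energy at one atmosphere should add a penalty because two species become one and lose translational and rotational freedom. Zero-point changes should raise the barrier slightly as well. And the geometry? The forecaster expected the step to release energy. It reasoned that the transition state should therefore be early, with C7-C1 long.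

Now you can set that reasoning beside the calculation. Values are gas-phase free energy (298 K, 1 atm, low modes after Grimme), measured from the separate molecules. A neural network potential named OrbMol v2 provided geometries and energies. How high is the step? The computation gives a 19.0 kcal/mol barrier. The blind forecast of 17.5 kcal/mol for the barrier lies 1.5 kcal/mol under the calculated value. The path began from one starting conformer.

Turn to the drawn structures. C7 sits in the six-membered ring between C3 and C4, and C4 carries the acetoxy group. In the product, C7 carries the new bond to C1, and C7-C3 and C4-C7 each drop to a single bond.

What do the distances say? In the reactant you find C7-C3 at 1.39 Å in the path's first minimum and a C4-C7 distance of 1.38 Å at the reactant end. The product has C7-C3 at 1.50 Å in the path's last minimum and a C4-C7 distance of 1.49 Å at the path's product end, beside a C7-C1 separation of 1.54 Å at the product end of the path. The saddle point has C7-C3 of length 1.41 Å in the transition state and a C4-C7 distance of 1.40 Å at the saddle point. And the bond that forms between C7 and C1? The computed structure shows C7-C1 measuring 2.18 Å at the transition state. The forecast of 2.30 Å for C7-C1 is 0.12 Å longer than the calculated value. The potential stands in for ωB97M-V in def2-TZVPD. A shift fitted to DFT on steps of this kind raised the energy of the separated reactants by four tenths of a kcal/mol.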